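Let us begin with the ring of six atoms in which the bonds change at the saddle point, and put the whole step on the board: `C/[CH:3]=[CH:9]/[CH:8]=[CH:6]/Cl.Fc1cc(F)cc([CH:2]=[O:5])c1>>C[C@@H:3]1[CH:9]=[CH:8][C@H:6](Cl)[O:5][C@@H:2]1c1cc(F)cc(F)c1`. Going round, we pass C3, C9, C8, C6, O5 and C2. The step drawn here, read from left to right, is a hetero-Diels-Alder reaction of a diene with a heterodienophile.

On the left, the chain from C3 through C9 and C8 to C6 is the diene, with a methyl group on C3 and a chlorine atom on C6. The aldehyde carbon C2 and its oxygen O5 supply the other two atoms, and C2 carries a benzene ring with two fluorine atoms. Now we read the changes off the drawing. C3-C2 forms, and C6-O5 forms. C2-O5 drops to a single bond, C3-C9 drops to a single bond, C8-C6 drops to a single bond, and C9-C8 rises to a double bond. The product is a six-membered ring holding one oxygen atom.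

The transition state in the calculation is endo, and it was located at B3LYP-D3(BJ)/def2-SVP, as were the minima on both sides. Every other level on our board is a single point on those geometries. So we have two questions. How high is this saddle point, and what does the reaction energy come to? And how far do those numbers differ from level to level?

Unless something else is named, an energy here is an electronic energy at B3LYP-D3(BJ)/def2-SVP in the gas phase and a barrier is counted from the separated molecules. Our starting entry is a barrier of 18.6 kcal/mol at B3LYP-D3(BJ)/def2-SVP in the gas phase, in electronic energy, above the separated molecules. Beside it we write a reaction energy of -22.5 kcal/mol at B3LYP-D3(BJ)/def2-SVP in the gas phase, in electronic energy, between the separate, relaxed molecules of the two sides.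

The next single point keeps the basis set of the optimisation and changes the functional. Here the calculation arrives at a barrier of 16.1 kcal/mol at PBE0-D3(BJ)/def2-SVP//B3LYP-D3(BJ)/def2-SVP in the gas phase, in electronic energy, above the separated molecules. For the two ends of the step we note a reaction energy of -29.9 kcal/mol at PBE0-D3(BJ)/def2-SVP//B3LYP-D3(BJ)/def2-SVP in the gas phase, in electronic energy, between the separate, relaxed molecules of the two sides. In electronic energy in the gas phase, the change from B3LYP-D3(BJ)/def2-SVP to PBE0-D3(BJ)/def2-SVP//B3LYP-D3(BJ)/def2-SVP lowers the barrier, counted from the separated molecules, by 2.5 kcal/mol.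

Now we stay with that functional and change the basis set. This level puts down a barrier of 19.2 kcal/mol at PBE0-D3(BJ)/def2-TZVP//B3LYP-D3(BJ)/def2-SVP in the gas phase, in electronic energy, above the separated molecules. The ends of the step now stand apart by a reaction energy of -23.7 kcal/mol at PBE0-D3(BJ)/def2-TZVP//B3LYP-D3(BJ)/def2-SVP in the gas phase, in electronic energy, between the separate, relaxed molecules of the two sides. In electronic energy in the gas phase, the change from B3LYP-D3(BJ)/def2-SVP to PBE0-D3(BJ)/def2-TZVP//B3LYP-D3(BJ)/def2-SVP moves the barrier, counted from the separated molecules, by 0.6 kcal/mol: the two values count as about the same.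

Two levels remain on the board, each with a functional of its own. Let us take the one that keeps the last basis set. It yields a barrier of 23.2 kcal/mol at M06-2X/def2-TZVP//B3LYP-D3(BJ)/def2-SVP in the gas phase, in electronic energy, above the separated molecules. Alongside that goes a reaction energy of -22.3 kcal/mol at M06-2X/def2-TZVP//B3LYP-D3(BJ)/def2-SVP in the gas phase, in electronic energy, between the separate, relaxed molecules of the two sides. In electronic energy in the gas phase, the change from B3LYP-D3(BJ)/def2-SVP to M06-2X/def2-TZVP//B3LYP-D3(BJ)/def2-SVP raises the barrier, counted from the separated molecules, by 4.6 kcal/mol.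

The final level brings a basis set from another family. We write down a barrier of 23.0 kcal/mol at ωB97X-D/6-311+G(d,p)//B3LYP-D3(BJ)/def2-SVP in the gas phase, in electronic energy, above the separated molecules. Next to it comes a reaction energy of -23.5 kcal/mol at ωB97X-D/6-311+G(d,p)//B3LYP-D3(BJ)/def2-SVP in the gas phase, in electronic energy, between the separate, relaxed molecules of the two sides. In electronic energy in the gas phase, the change from B3LYP-D3(BJ)/def2-SVP to ωB97X-D/6-311+G(d,p)//B3LYP-D3(BJ)/def2-SVP raises the barrier, counted from the separated molecules, by 4.4 kcal/mol.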